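`C[C:5](=[O:4])[CH:9]=[C:8]=[O:10].C[C:1](C(F)(F)F)=[O:3]`

The forecaster thought of the ketene carbon C8 as the prime target in this reaction: `C[C:5](=[O:4])[CH:9]=[C:8]=[O:10].C[C:1](C(F)(F)F)=[O:3]>>C[C:5]1=[CH:9][C:8](=[O:10])[O:3][C@@:1](C)(C(F)(F)F)[O:4]1`. As drawn, from left to right, this step is a [4+2] cycloaddition of an alpha-oxoketene with a carbonyl compound to a 1,3-dioxin-4-one. Partner A is `C[C:5](=[O:4])[CH:9]=[C:8]=[O:10]`, which bears O4, C5, C8, C9 and O10, and partner B is `C[C:1](=[O:3])C(F)(F)F`, which bears C1 and O3.

Reading the drawing for my own notes: partner A carries a methyl group and O4 on C5, and C9 links C5 to C8, which also carries O10. Partner B has C1 bonded to O3, a methyl group and a trifluoromethyl group. The product as drawn is `C[C:5]1=[CH:9][C:8](=[O:10])[O:3][C@@:1](C)(C(F)(F)F)[O:4]1`, and it holds a six-membered ring. Two bonds form, O4-C1 and C8-O3. C5-C9 rises to a double bond. O4-C5 drops to a single bond, C9-C8 drops to a single bond and C1-O3 drops to a single bond.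

Now the forecaster's line of thought. The forecaster reasoned that C8-O3 should be the leading bond. The forecaster argued that the trifluoromethyl group would make O3 a weaker nucleophile and slow that bond, but that it would also make C1 a better electrophile for O4-C1. The forecaster thought the methyl group on C5 would help O4 slightly. The forecaster expected the ketene to be very reactive toward oxygen nucleophiles, and it reasoned that the activated C1 would compensate for the weaker O3. The forecaster concluded that this balance should give a barrier above that of a plain ketone and below that of a neutral all-carbon case. For the geometry, C8-O3 was expected to be the advanced bond, and O4-C1 was expected to trail it by a gap narrowed through the electrophilic C1. The forecaster reasoned that one advanced bond and a strongly exothermic ring closure should place the transition state around the middle of the path.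

Three questions to work through now: how long the new bonds are at the saddle point, how high that point lies, and where on the path it sits.

The calculation finds a saddle point with a single imaginary frequency of 164i cm-1. The optimised structure has O4-C1 measuring 2.10 Å at the transition state. The forecast of 2.10 Å for O4-C1 came out exactly right, which counts as a hit. On the ketene side stands C8-O3 measuring 2.08 Å. The forecast of 1.80 Å for C8-O3 came out 0.28 Å too short. The closed ring has O4-C1 measuring 1.43 Å at the product end of the path and C8-O3 measuring 1.39 Å.

Next, the height. Unless something else is named, an energy here is an electronic energy at ωB97M-V/def2-TZVP on geometries from B3LYP-D3(BJ)/def2-SVP in the gas phase, and a barrier is counted from the separated molecules. The calculation gives a barrier of 3.2 kcal/mol in electronic energy above the separated molecules at ωB97M-V/def2-TZVP//B3LYP-D3(BJ)/def2-SVP in the gas phase. The blind forecast of 23.0 kcal/mol for the barrier in electronic energy above the separated molecules at ωB97M-V/def2-TZVP//B3LYP-D3(BJ)/def2-SVP in the gas phase came out 19.8 kcal/mol too high.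

Worth writing down how that height is made up. On distortion, the electronic distortion energy of partner B at B3LYP-D3(BJ)/def2-SVP in the gas phase, 4.3 kcal/mol, is smaller than that of partner A, 11.5 kcal/mol. Against those costs stands an electronic interaction energy of -18.7 kcal/mol between the two distorted partners at the transition state at B3LYP-D3(BJ)/def2-SVP in the gas phase. Frontier orbitals next: the gap from the HOMO of partner A to the LUMO of partner B at B3LYP-D3(BJ)/def2-SVP, 5.4 eV, is smaller than the gap from the HOMO of partner B to the LUMO of partner A at B3LYP-D3(BJ)/def2-SVP, 6.2 eV. For the step as a whole the calculation reports a reaction energy of -31.0 kcal/mol in electronic energy between the separate, relaxed molecules of the two sides at ωB97M-V/def2-TZVP//B3LYP-D3(BJ)/def2-SVP in the gas phase.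

Last question, the place on the path. Bond orders are Wiberg bond orders in the IAO basis and charges are IAO charges, at B3LYP-D3(BJ)/def2-SVP. The two new bonds appear as O4-C1 with a bond order of 0.20 at the transition state and C8-O3 with a bond order of 0.20. The bonds of the old framework stand at C5-C9 with a bond order of 1.19, C9-C8 with a bond order of 1.47 and O4-C5 with a bond order of 1.62. The ketone partner adds C1-O3 with a bond order of 1.65. On average the two forming bonds stand at 21% of their change in bond order. The blind forecast that the transition state would be central does not hold: the transition state is early.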